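The job comes down to the two bonds at silicon in `CC(=O)[C:6](=[O:2])[C@@H:5](C)[Si:4](C)(C)C>>CC(=O)/[C:6]([O:2][Si:4](C)(C)C)=[CH:5]\C`. Si4-O2 forms. Si4-C5 breaks. The step drawn here, read from left to right, is a 1,3-shift of a silyl group from carbon to oxygen.

Take the left-hand structure. It is a diketone with its two carbonyl groups side by side. One of them belongs to an acetyl group at the end of the chain. The other is the carbonyl carbon C6, double-bonded to O2, and the acetyl group sits directly on C6. Next along the chain comes C5, joined to C6 by a single bond. C5 bears a methyl group, one hydrogen and the silicon atom Si4, so with C6 it has four different groups and is a stereocentre. Si4 carries three methyl groups, and with C5 that makes four carbons on silicon.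

Now the right-hand structure. Si4 keeps its three methyl groups, and its fourth bond now runs to O2. O2 is thus an ether oxygen, bonded to C6 and Si4. C5-C6 rises to a double bond. C6-O2 drops to a single bond. The product is a silyl enol ether. C5 keeps its methyl group and its hydrogen; it is now a doubly bonded carbon and no longer a stereocentre. C6 bears O2, the acetyl group and C5. The acetyl group comes through the step unchanged as drawn, so the product still holds one carbonyl group, right next to the new double bond. As drawn, the methyl group on C5 and O2 on C6 lie on opposite sides of that double bond.

The reacting atoms form a chain of four: Si4, C5, C6 and O2. Silicon starts at one end of the chain's carbon pair and ends on the oxygen beyond it, with C6 between its old and new partners. Where along the path, then, does the saddle point lie for the two bonds at silicon, and how does this step stand among others of its class?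

A bond's progress is the share made of its change in Wiberg bond order from end to end of the path; the energies, electronic, in the gas phase, at B3LYP-D3(BJ)/def2-SVP, count from the minimum at the reactant end of the path. 31.6 kcal/mol up to the saddle point, -13.7 kcal/mol from end to end of the path. The saddle point in numbers: Si4-O2 2.03 Å (bond order 0.37) and Si4-C5 2.29 Å (bond order 0.35). The 56 steps of its class, computed alike, have a median of 54% for how far the two forming and breaking bonds have come at the saddle point, and eight of ten lie between 52% and 55%; here it is 51% on the mean: this step lies at the lower edge of that span, within a point of its end. Halved at the median of their reaction energies, -7.7 kcal/mol, these steps show a median of 54% at the saddle points of the more downhill half and of 54% in the other half: within a point of each other: in this class the two halves do not part; this step is of the more downhill half. Three classes computed alike, in the order of their median reaction energies, each with that median and with the median of how far the bonds have come at its saddle points: an allylboration of an aldehyde, 88 steps: -35.9 kcal/mol, 38%; this step's class, 56 steps: -7.7 kcal/mol, 54%; a 1,3-shift of a silyl group from nitrogen to oxygen, 75 steps: +4.7 kcal/mol, 50%. Eight of ten or more of the steps of this step's class keep within 2 points of its median; allow for as much on a next step of the class.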